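Question: how high is the barrier of the step below, and what does that height depend on when kind of energy and starting point are chosen?

In `FC(F)(F)/[CH:9]=[CH:6]/[CH:1]=[CH2:4].O=C[CH:8]=[CH2:2]>>O=C[C@@H:8]1[CH2:4][CH:1]=[CH:6][C@@H:9](C(F)(F)F)[CH2:2]1`, a trifluoromethyl group sits on C9, at one end of the carbon chain C9, C6, C1, C4, while C4 at the other end is a methylene end. A formyl group sits on C8 of the alkene, and its partner C2 is a methylene end. C4-C8 and C9-C2 form and close a ring of six atoms. C1-C6 rises to a double bond, while C4-C1, C6-C9 and C8-C2 each drop to a single bond. The transition state is exo, with the formyl group s-cis to the reacting C8-C2 double bond.

The step drawn here, read from left to right, is a Diels-Alder reaction.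

The forecaster reasoned that the trifluoromethyl group would deplete the diene of electron density. It reasoned that the aldehyde group would leave the dienophile electron-poor too. With both partners electron-poor, the donor-acceptor complementarity should be missing. The barrier should then stand above that of an unsubstituted pairing. The forecaster reasoned that closing the ring through two new single bonds should release energy, and that the electron-withdrawing groups on both partners should reduce the gain slightly.

Throughout, the level is ωB97M-V/def2-TZVP//B3LYP-D3(BJ)/def2-SVP in the gas phase and the energies are given in electronic energy, unless something else is named; a barrier is counted from the separated molecules. The bare electronic count comes first, and the calculation finds a barrier of 18.1 kcal/mol in electronic energy above the separated molecules at ωB97M-V/def2-TZVP//B3LYP-D3(BJ)/def2-SVP in the gas phase. The blind forecast of 24.5 kcal/mol for the barrier in electronic energy above the separated molecules at ωB97M-V/def2-TZVP//B3LYP-D3(BJ)/def2-SVP in the gas phase lies 6.4 kcal/mol over the calculated value.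

With the zero-point term, the step shows a barrier of 20.1 kcal/mol in electronic energy with zero-point energy above the separated molecules at ωB97M-V/def2-TZVP//B3LYP-D3(BJ)/def2-SVP in the gas phase. The enthalpy count yields a barrier of 19.1 kcal/mol in enthalpy above the separated molecules at ωB97M-V/def2-TZVP//B3LYP-D3(BJ)/def2-SVP in the gas phase.

The free energy of activation is the free-energy difference between the saddle point and the starting state at a given temperature and standard state.

The harmonic treatment gives a barrier of 33.2 kcal/mol in free energy (harmonic, 1 atm) above the separated molecules at ωB97M-V/def2-TZVP//B3LYP-D3(BJ)/def2-SVP in the gas phase. Treating the low modes separately leads to a barrier of 33.7 kcal/mol in free energy (low modes after Grimme, 1 atm) above the separated molecules at ωB97M-V/def2-TZVP//B3LYP-D3(BJ)/def2-SVP in the gas phase. The molar standard state brings a barrier of 31.3 kcal/mol in free energy (harmonic, 1 M) above the separated molecules at ωB97M-V/def2-TZVP//B3LYP-D3(BJ)/def2-SVP in the gas phase. With the low modes treated separately, that standard state brings a barrier of 31.8 kcal/mol in free energy (low modes after Grimme, 1 M) above the separated molecules at ωB97M-V/def2-TZVP//B3LYP-D3(BJ)/def2-SVP in the gas phase.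

The count can also start at the complex of the two partners. From that zero the step has a barrier of 18.3 kcal/mol in electronic energy above the complex of the two partners at ωB97M-V/def2-TZVP//B3LYP-D3(BJ)/def2-SVP in the gas phase. The same zero, with the low modes treated separately, gives a barrier of 21.7 kcal/mol in free energy (low modes after Grimme, 1 atm) above the complex of the two partners at ωB97M-V/def2-TZVP//B3LYP-D3(BJ)/def2-SVP in the gas phase. Counted from the complex of the two partners the barrier in electronic energy at B3LYP-D3(BJ)/def2-SVP in the gas phase is 3.1 kcal/mol higher than counted from the separated molecules. One caution: in a basis of this size each partner borrows the other's basis functions once the two are close, which lowers the complex and the transition state by a few kcal/mol against the separated molecules (basis-set superposition).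

The path ends with a reaction energy of -47.2 kcal/mol in electronic energy between the minima at the two ends of the path at ωB97M-V/def2-TZVP//B3LYP-D3(BJ)/def2-SVP in the gas phase. The geometry method has a reaction energy of -43.7 kcal/mol in electronic energy between the minima at the two ends of the path at B3LYP-D3(BJ)/def2-SVP in the gas phase. The two sides show a reaction energy of -47.4 kcal/mol in electronic energy between the separate, relaxed molecules of the two sides at ωB97M-V/def2-TZVP//B3LYP-D3(BJ)/def2-SVP in the gas phase. The blind forecast of -39.0 kcal/mol for the reaction energy in electronic energy between the separate, relaxed molecules of the two sides at ωB97M-V/def2-TZVP//B3LYP-D3(BJ)/def2-SVP in the gas phase lies 8.4 kcal/mol over the calculated value.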